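`C/[C:6](=[CH:2]/[CH:7]=[N:1]/C(F)F)[O:3][SiH:8](C)C>>C[C:6](/[CH:2]=[CH:7]\[N:1](C(F)F)[SiH:8](C)C)=[O:3]`

`CC/[N:1]=[CH:7]/[CH:2]=[C:6](/C)[O:3][SiH:8](C)C>>CC[N:1](/[CH:7]=[CH:2]\[C:6](C)=[O:3])[SiH:8](C)C`

Taken from left to right as drawn, each of the two reactions is a 1,5-shift of a silyl group from oxygen to nitrogen.

The difluoromethyl member and the ethyl member share one backbone: the chain O3, C6, C2, C7, N1, with a methyl group on C6 and, at Si8, a silyl group carrying one hydrogen and two methyl groups. Each left-hand side is a silyl enol ether over O3, C6 and C2, joined to an imine over C7 and N1. Each right-hand side is a ketone at C6 and O3, joined to an enamine over C2, C7 and N1. Same bond changes in both: N1-Si8 is the new bond on the right-hand side, and O3-Si8 is lost. C7-C2 rises to a double bond, and C6-O3 rises to a double bond. N1-C7 drops to a single bond, and C2-C6 drops to a single bond. The one group changed is the substituent on N1, an atom whose bonds change. It is bonded directly to N1 on both sides of each reaction. In the difluoromethyl member, the carbon on N1 bears two fluorines and a hydrogen. In the ethyl member, it is a methylene end leading to a methyl group.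

The four numbers rest on the structures optimised at B3LYP-D3(BJ)/def2-SVP, on which the harmonic frequencies are computed at the same level; reaction energies are ranked with their signs, the more negative being the lower, and not ranked at 1.0 kcal/mol or less apart; both reaction energies are defined alike: the difference between the reactant and the product, each at its lowest located minimum, with the left-hand side subtracted; the reaction energies compared come from the single level B3LYP-D3(BJ)/def2-SVP, for the gas phase; the conditions behind a free energy are an ideal gas at 1 atm for each molecule, and 298.15 K.

The reaction energies in electronic energy are -0.8 kcal/mol (the difluoromethyl member) and -2.1 kcal/mol (the ethyl member); the two differ by 1.3 kcal/mol, with the ethyl member the lower.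

In free energy the difluoromethyl member shows a reaction energy of -0.5 kcal/mol, the ethyl member one of -1.6 kcal/mol; the difference comes to 1.1 kcal/mol, and the lower value belongs to the ethyl member.

Subtracting the difluoromethyl member's reaction energy from the ethyl member's gives the energy of a formal exchange: the ethyl member's reaction forwards, the difluoromethyl member's backwards.

As the kind of energy changes, the difluoromethyl member's reaction energy shifts by +0.3 kcal/mol, the ethyl member's by +0.5 kcal/mol; the difference was -1.3 kcal/mol and becomes -1.1 kcal/mol: a change of 0.2 kcal/mol.

For this class the count runs over 32 pairs, which draw on 35 reactions: a pair's difference changes by a median of 0.2 kcal/mol, against 1.3 kcal/mol for a reaction energy alone, both as sizes; in eight pairs out of ten the change is 0.6 kcal/mol or less; of 20 pairs with a lower member in electronic energy, that member is still the lower in free energy in 17, the other one in none, and the call is too close in 3; the pairs counted for the class include this pair.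

On a further pair from this class, the difference in electronic energy is kept as the estimate in free energy, with 0.6 kcal/mol either way covering eight cases out of ten; the ranking is kept in 17 of 20 ranked pairs; one reaction energy alone shifts by 1.3 kcal/mol in the median, at least double the 0.2 kcal/mol of a difference; the 0.6 kcal/mol reflects how the differences scatter, not how accurate the harmonic treatment is.

In this pair the difference changes by 0.2 kcal/mol, within the rule's 0.6 kcal/mol; and the ethyl member keeps the lower reaction energy from electronic energy to free energy.

How often such an estimate holds was counted on some computed cases of the class; for further cases it may hold less often.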